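`[H]/[N:4]=[CH:9]/C(=O)C[CH:7](C)[NH2:6]`

The bonds that change lie in a ring of six atoms: C7, H7, C9, N4, H6 and N6. In the reactant `[H]/[N:4]=[CH:9]/C(=O)C[CH:7](C)[NH2:6]` two sides of this ring are still open. C7 is the carbon that bears a methyl group, the hydrogen H7 and the amino nitrogen N6, and N6 carries H6. At the other end of the chain, beyond a methylene group and the carbonyl carbon, stands C9, which is doubly bonded to the imine nitrogen N4. In the product `[H]/[N:6]=[C:7](\C)CC(=O)[CH2:9][NH2:4]` the two ends have exchanged their roles. C9 now carries the former H7 and N4 carries the former H6, and N6 is the imine nitrogen on C7.

Reading the two structures against each other gives the list of changes. C9-H7 forms and N4-H6 forms. C7-H7 breaks and N6-H6 breaks. C7-N6 rises to a double bond, and C9-N4 drops to a single bond. Two hydrogens therefore cross from one end of the molecule to the other, one from carbon to carbon and one from nitrogen to nitrogen, while the carbonyl group and the methylene group between the ends keep their bonds as drawn.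

Several things are open. Where on the path does the transition state lie? How high is it? Do the four bonds to hydrogen change in one stage or in several, and how do the two transfers compare at the top?

Two conventions are needed for what comes next. For every statement on bonding, by bond order is meant the Wiberg bond order in the IAO basis. For the energies, the level is B3LYP-D3(BJ)/def2-SVP in the gas phase and the energies are given in electronic energy, unless something else is named; a barrier is counted from the minimum at the reactant end of the path.

The place to look at the reactant end is the pair of gaps that the hydrogens have to cross, from H7 to C9 and from H6 to N4, beside the two bonds that still hold these hydrogens. The computed path has this point: 4% into the stretch of the path in which the bonds change, the electronic energy at B3LYP-D3(BJ)/def2-SVP in the gas phase stands at 17.1 kcal/mol above the minimum at the reactant end of the path; C9-H7 is 1.91 Å long (bond order 0.06), N4-H6 is 1.85 Å long (0.08), C7-H7 is 1.13 Å long (0.85), N6-H6 is 1.03 Å long (0.84).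

The next thing to look for is the top of the path. In the calculation the transition state comes at 52% of the stretch of the path in which the bonds change, and judged by how far the bond changes have come, the transition state is central. As for the course of the changes, along the path the bonds change in one stage.

How do the two transfers stand against each other at the top? For the hydrogen that moves between the carbons, at the transition state, C7-H7 and C9-H7 are about equally far along. For the hydrogen that moves between the nitrogens, N6-H6 and N4-H6 are about equally far along at the transition state. Across the two pairs, at the transition state, C9-H7 is further along than N4-H6, and at the transition state, N6-H6 is less advanced than C7-H7.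

How high is the top? The path's own level yields a barrier of 40.3 kcal/mol in electronic energy above the minimum at the reactant end of the path at B3LYP-D3(BJ)/def2-SVP in the gas phase. A second level on the same geometries yields a barrier of 46.9 kcal/mol in electronic energy above the minimum at the reactant end of the path at ωB97M-V/def2-TZVP//B3LYP-D3(BJ)/def2-SVP in the gas phase.

What remains is the product end. There the same four distances are to be read again, now with the former H7 on C9 and the former H6 on N4: 97% into the stretch of the path in which the bonds change, the electronic energy at B3LYP-D3(BJ)/def2-SVP in the gas phase stands at 8.6 kcal/mol above the minimum at the reactant end of the path; C9-H7 is 1.11 Å long (bond order 0.89), N4-H6 is 1.04 Å long (0.80), C7-H7 is 2.17 Å long (0.02), N6-H6 is 1.69 Å long (0.12).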